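What sits on the atoms that react? The step as drawn is `c1coc(/[C:2](=[CH:8]/[CH:7]=[CH2:6])[CH:4]=[CH2:3])c1>>c1coc([C:2]2=[CH:4][CH2:3][CH2:6][CH:7]=[CH:8]2)c1`. The two carbons that must bond, C3 and C6, are bare methylene ends and carry no substituent. The furan ring stands on C2, and C2 is joined to C4, the neighbour of C3. C6-C3 forms and closes a new ring. The step drawn here, read from left to right, is a 6 pi electrocyclic ring closure.

What should such a closure cost? The forecaster reasoned that a group away from both termini would leave the barrier close to that of trienes of this kind. It thought that the open chain would have to leave its extended lowest form, and that this cost should add to the barrier. The forecaster reasoned that trading a pi bond for a sigma bond would release energy, and that some lost triene conjugation would be part of the balance.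

Before any number, what exactly is being counted? Unless something else is named, an energy here is an electronic energy at ωB97M-V/def2-TZVP on geometries from B3LYP-D3(BJ)/def2-SVP in the gas phase and a barrier is counted from the reactant at its lowest located minimum. On that footing the calculation gives a barrier of 28.1 kcal/mol above the reactant at its lowest located minimum, in electronic energy at ωB97M-V/def2-TZVP//B3LYP-D3(BJ)/def2-SVP in the gas phase. The blind forecast of 30.0 kcal/mol for the barrier in electronic energy above the reactant at its lowest located minimum at ωB97M-V/def2-TZVP//B3LYP-D3(BJ)/def2-SVP in the gas phase was 1.9 kcal/mol too high, which counts as a hit.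

Does that figure depend on the kind of energy? Zero-point energy brings a barrier of 27.8 kcal/mol above the reactant at its lowest located minimum, in electronic energy with zero-point energy at ωB97M-V/def2-TZVP//B3LYP-D3(BJ)/def2-SVP in the gas phase. Enthalpy yields a barrier of 27.1 kcal/mol above the reactant at its lowest located minimum, in enthalpy at ωB97M-V/def2-TZVP//B3LYP-D3(BJ)/def2-SVP in the gas phase. Harmonic free energy comes out as a barrier of 28.6 kcal/mol above the reactant at its lowest located minimum, in free energy (harmonic, 1 atm) at ωB97M-V/def2-TZVP//B3LYP-D3(BJ)/def2-SVP in the gas phase.

What about the soft vibrations? The treatment of low modes after Grimme gives each vibration an entropy between that of a harmonic oscillator and that of a free rotor, closer to the rotor the softer the vibration, while zero-point energy and enthalpy stay harmonic. That treatment yields a barrier of 28.6 kcal/mol above the reactant at its lowest located minimum, in free energy (low modes after Grimme, 1 atm) at ωB97M-V/def2-TZVP//B3LYP-D3(BJ)/def2-SVP in the gas phase.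

Does the standard state matter? The low-mode case has a barrier of 28.6 kcal/mol above the reactant at its lowest located minimum, in free energy (low modes after Grimme, 1 M) at ωB97M-V/def2-TZVP//B3LYP-D3(BJ)/def2-SVP in the gas phase.

How much rests on the functional and basis set? On the geometries optimised at B3LYP-D3(BJ)/def2-SVP, the saddle point's and those of the minima on both sides, the barrier in electronic energy above the reactant at its lowest located minimum in the gas phase comes to 25.9 kcal/mol at B3LYP-D3(BJ)/def2-SVP, 25.0 kcal/mol at PBE0-D3(BJ)/def2-TZVP, 27.8 kcal/mol at ωB97X-D/6-311+G(d,p), 27.1 kcal/mol at ωB97X-D/def2-SVP and 28.1 kcal/mol at ωB97M-V/def2-TZVP.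

Does a continuum around the molecule move the saddle point? The barrier, counted from the reactant at its lowest located minimum, moves by 0.6 kcal/mol on the way from the gas phase into the SMD (solvation model based on density) continuum model of acetonitrile, at B3LYP-D3(BJ)/def2-SVP, in electronic energy: the two values count as about the same.

And where does the step lead? The path has a reaction energy of -22.6 kcal/mol between the minima at the two ends of the path, in electronic energy at ωB97M-V/def2-TZVP//B3LYP-D3(BJ)/def2-SVP in the gas phase. The blind forecast of -14.0 kcal/mol for the reaction energy in electronic energy between the reactant and the product, each at its lowest located minimum at ωB97M-V/def2-TZVP//B3LYP-D3(BJ)/def2-SVP in the gas phase was 7.9 kcal/mol too high.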